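The reactant side as drawn holds two separate molecules, an aryl azide with a chlorine opposite the azido group on its benzene ring, and an allyl methyl ether with a terminal alkene: `Clc1ccc([N:5]=[N+:8]=[N-:9])cc1.COC[CH:4]=[CH2:6]>>COC[C@@H:4]1[N:5](c2ccc(Cl)cc2)[N:8]=[N:9][CH2:6]1`. In the drawing N5-C4 forms and N9-C6 forms, and a five-membered ring of three nitrogens and two carbons closes. In the names used below, partner A is `[N-:9]=[N+:8]=[N:5]c1ccc(Cl)cc1`, which bears N5, N8 and N9, and partner B is `[CH2:6]=[CH:4]COC`, which bears C4 and C6. For the starting point of the computed path, the reactant end of the path is one complex in which the two partners lie side by side.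

The IAO charges on the labelled atoms, at B3LYP-D3(BJ)/def2-SVP, in e, each at the reactant end of the path, at the transition state and at the product end: N5 -0.26, -0.20, -0.07; N8 0.34, 0.18, -0.02; N9 -0.15, -0.13, -0.17; C4 -0.13, -0.10, -0.04; C6 -0.30, -0.28, -0.17.

N8 is the central nitrogen of the azido group, drawn with a formal positive charge and bonded to N5 and N9 alone; the largest shift toward negative charge among the labelled atoms on the way to the transition state is N8's: 0.16 e. Most of the shift in charge on the labelled atoms comes after the transition state.

Again reactant end, transition state, product end of the path: the Wiberg orders (IAO basis, at B3LYP-D3(BJ)/def2-SVP) of the bonds that change: N5-C4 0.00, 0.30, 0.95; N9-C6 0.00, 0.40, 1.00; N5-N8 1.49, 1.37, 1.14; C4-C6 1.97, 1.53, 0.98; N9-N8 2.33, 2.10, 1.82.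

C6 is the unsubstituted methylene end of the alkene, and N9 is the terminal nitrogen of the azido group, drawn with a formal negative charge. N9-C6 makes up 60% of the stretching of the two forming bonds in the transition state's imaginary mode (392i cm-1): the largest share. The azido group of partner A and the alkene carbons of partner B each change shape on the way to the ring of five reacting atoms: to reach its shape at the transition state partner A needs 22.4 kcal/mol of electronic energy and partner B 8.1 kcal/mol at B3LYP-D3(BJ)/def2-SVP in the gas phase: the larger part of the distortion is partner A's. Against that cost the calculation sets an electronic interaction energy of -20.3 kcal/mol between the two distorted partners at the transition state at B3LYP-D3(BJ)/def2-SVP in the gas phase. Reactant end of the path, transition state, product end: in that order, the sum of the Wiberg orders of the changing bonds that end at one atom: N8 (N5-N8 and N9-N8): 3.82, 3.47, 2.96, the transition state's neither the lowest nor the highest of the three by as much as 0.10.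

For the closure of N5-C4 and N9-C6 in the same step the computed result is a barrier in electronic energy above the separated molecules at ωB97M-V/def2-TZVP//B3LYP-D3(BJ)/def2-SVP in the gas phase that comes to 16.6 kcal/mol.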